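Student: Which bonds change in this reaction, `C=C/[CH:2]=[N+:4](/C)[O-:5].CN(C)[C:8]#[N:7]>>C=C[C@H:2]1[N:4](C)[O:5][C:8](N(C)C)=[N:7]1`?

Tutor: Let us start with what sits on the reacting atoms as drawn. C2 carries a vinyl group and one hydrogen, and a double bond joins it to N4. N4 bears a methyl group and a formal positive charge, and O5, bonded to N4, bears the formal negative charge. In the other molecule, C8 carries a dimethylamino group and is joined by a triple bond to N7, the end atom of the cyano group. As drawn, from left to right, this step is a 1,3-dipolar cycloaddition of a nitrone to a cyano group.

Now take the bonds one at a time. C2-N7 forms, and O5-C8 forms. C2-N4 drops to a single bond, and N7-C8 drops to a double bond. The product is a five-membered ring, running C2, N4, O5, C8, N7, and its N4 and O5 are drawn with formal charges of zero. In that ring, C2 is a stereocentre bearing the vinyl group, one hydrogen, N4 and N7, and the dimethylamino group stands on C8.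

Nothing was optimised in a solvent model: the gas-phase geometries are kept, and the energy in such a model is computed on them as they are; barriers are heights above the separated molecules; the level is B3LYP-D3(BJ)/def2-SVP throughout, and the kind of energy is electronic. This step's barrier stands at 10.0 kcal/mol in the gas phase and at 13.3 kcal/mol in a conductor-like polarizable continuum model of toluene: a change of +3.3 kcal/mol. Looking at all 56 counted steps of this class, the shift of the barrier has +2.2 kcal/mol as its median and +0.9 kcal/mol to +3.3 kcal/mol as the span of eight in ten; this step is one of the counted; it lies at the upper edge of that span. As for a further step of this class, the estimate of the barrier in the conductor-like model of toluene is the value in the gas phase plus 2.2 kcal/mol; the margin on that is 1.3 kcal/mol, the farthest that the span runs from its median; that margin is on the change of medium alone; with 1.3 kcal/mol of margin on 2.2 kcal/mol, eight cases of ten share the sign of the shift, while its size runs from +0.9 kcal/mol to +3.3 kcal/mol. Carried out on this step, the rule gives 10.0 kcal/mol plus 2.2 kcal/mol, that is 12.2 kcal/mol; the calculation in the conductor-like model of toluene gives 13.3 kcal/mol, so that 1.1 kcal/mol lies between the two, inside the margin; had nothing been added, 3.3 kcal/mol would lie between the two.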